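Here is what the forecaster saw: `C1[C@@](O)([C@H](CC[C:7](=[CH2:8])C=O)[C@@]2([C@@H](C1)C(C)([C@H](CC2)Br)C)C)C.[CH2:2][N:9](C)C>>C1C[C@@H](C([C@H]2[C@@]1(C)[C@@H](CC[C:7](C=O)[CH2:8][CH2:2][N:9](C)C)[C@](CC2)(C)O)(C)C)Br`. The forecaster thought of a carbon radical striking an electron-poor alkene at its terminal carbon. The step is an attack of a carbon radical on the unsubstituted end of an alkene that bears a carbonyl group.

I fix the labels. C2 carries the unpaired electron and is bonded to N9. C8 is the methylene end of the alkene. C7 carries the formyl group and the chain to the ring system. The C8-C2 bond forms. C8-C7 becomes a single bond. In the product C7 carries the unpaired electron.

Now the forecaster's reasoning, step by step. The forecaster thought the new radical on C7 would be tertiary and delocalised into the formyl group. It reasoned that the step would be strongly exothermic. The forecaster argued that lone-pair donation from N9 would make the radical strongly nucleophilic. It reasoned that the formyl group would make C8 the electrophilic site. Charge transfer between the partners should stabilise the transition state. The forecaster assumed that the remote bromine and hydroxyl groups would have almost no influence. It reasoned that contacts between the two partners would be partly given up at the saddle point. Stiffer modes should add a free energy penalty there. The forecaster judged that penalty to be smaller than the full cost of bringing two molecules together. The forecaster expected an early transition state with a long forming bond. The forecaster concluded with one value for the barrier and one length for C8-C2.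

I turn to the calculation. For everything below, barriers count from the complex of the two partners, in gas-phase free energy (low modes treated after Grimme, at 298 K and 1 atm). Behind structures and energies stands OrbMol v2 (a neural network potential).

I take the climb next. The calculation finds a barrier of 3.6 kcal/mol. The blind forecast of 6.0 kcal/mol for the barrier lies 2.4 kcal/mol over the calculated value. The barrier is counted from a single conformer and arrangement of the partners, and a lower one may exist.

I commit to the energy of the whole step. The step comes out with a reaction energy of -17.0 kcal/mol between the minima at either end.

On to the geometry. I begin with the two bonds beside the new one, which show C8-C7 at 1.33 Å at the path's start and an N9-C2 distance of 1.37 Å at the reactant end. The product has C8-C7 at 1.49 Å in the path's last minimum, an N9-C2 distance of 1.44 Å in the path's last minimum and a C8-C2 distance of 1.56 Å at the end of the path.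

One picture remains, the saddle point. The computed structure shows C8-C7 of length 1.36 Å at the saddle point and an N9-C2 distance of 1.36 Å at the saddle. For the forming bond, I read a C8-C2 distance of 2.47 Å in the transition state. The forecast of 2.40 Å for C8-C2 is 0.07 Å shorter than the calculated value. The potential aims to copy ωB97M-V/def2-TZVPD.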